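`c1ccc([C:1]#[N+:3][S-:5])cc1.C[C:4](c1ccco1)=[CH2:6]`

Start with what sits on the reacting atoms. In the first partner, C1 carries a phenyl ring and is joined to N3, which carries S5. In the second partner, C6 is a bare methylene end, while C4 carries a methyl group and a furan ring. Here is the step as drawn: `c1ccc([C:1]#[N+:3][S-:5])cc1.C[C:4](c1ccco1)=[CH2:6]>>C[C@:4]1(c2ccco2)[S:5][N:3]=[C:1](c2ccccc2)[CH2:6]1`. As drawn, from left to right, this step is a 1,3-dipolar cycloaddition of a nitrile sulfide to an alkene.

Which bonds must change? C1-C6 forms and S5-C4 forms, C1-N3 drops from a triple to a double bond, and C6-C4 drops to a single bond. The product holds a five-membered ring.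

What would you forecast from these structures alone? The forecaster pictured the nitrile sulfide as a fragile, high-energy dipole with a weak nitrogen-sulfur linkage. The forecaster argued that the electron-rich alkene should narrow the frontier gap, which should ease the addition. The forecaster reasoned that trading a high-energy dipole and a pi bond for two new bonds and a stable cyclic product would supply a strong driving force.

How high is the barrier, then? Here the level is ωB97M-V/def2-TZVP//B3LYP-D3(BJ)/def2-SVP in the gas phase, energies are told in electronic energy and a barrier is measured from the separated molecules, save where something else is named. The calculation gives a barrier of 11.3 kcal/mol in electronic energy above the separated molecules at ωB97M-V/def2-TZVP//B3LYP-D3(BJ)/def2-SVP in the gas phase. The blind forecast of 11.0 kcal/mol for the barrier in electronic energy above the separated molecules at ωB97M-V/def2-TZVP//B3LYP-D3(BJ)/def2-SVP in the gas phase lies 0.3 kcal/mol under the calculated value and counts as a hit.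

What happens once you leave the bare electronic energy? With zero-point energy you reach a barrier of 11.8 kcal/mol in electronic energy with zero-point energy above the separated molecules at ωB97M-V/def2-TZVP//B3LYP-D3(BJ)/def2-SVP in the gas phase. Enthalpy comes next, with a barrier of 11.7 kcal/mol in enthalpy above the separated molecules at ωB97M-V/def2-TZVP//B3LYP-D3(BJ)/def2-SVP in the gas phase.

Now for the quantity you would put into a rate expression. The free energy of activation is the free-energy difference between the saddle point and the separated reactants at a chosen temperature and standard state.

The harmonic treatment brings a barrier of 23.6 kcal/mol in free energy (harmonic, 1 atm) above the separated molecules at ωB97M-V/def2-TZVP//B3LYP-D3(BJ)/def2-SVP in the gas phase. Going from electronic energy to free energy (harmonic, 1 atm) at B3LYP-D3(BJ)/def2-SVP in the gas phase raises the barrier, counted from the separated molecules, by 12.3 kcal/mol. The treatment of low modes brings a barrier of 25.0 kcal/mol in free energy (low modes after Grimme, 1 atm) above the separated molecules at ωB97M-V/def2-TZVP//B3LYP-D3(BJ)/def2-SVP in the gas phase.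

What about the standard state? The harmonic treatment then gives a barrier of 21.7 kcal/mol in free energy (harmonic, 1 M) above the separated molecules at ωB97M-V/def2-TZVP//B3LYP-D3(BJ)/def2-SVP in the gas phase. The low-mode treatment gives a barrier of 23.1 kcal/mol in free energy (low modes after Grimme, 1 M) above the separated molecules at ωB97M-V/def2-TZVP//B3LYP-D3(BJ)/def2-SVP in the gas phase.

Where does the step lead? The two ends of the path show a -41.3 kcal/mol reaction energy in electronic energy between the minima at the two ends of the path at ωB97M-V/def2-TZVP//B3LYP-D3(BJ)/def2-SVP in the gas phase. The same two minima show a -31.0 kcal/mol reaction energy in electronic energy between the minima at the two ends of the path at B3LYP-D3(BJ)/def2-SVP in the gas phase. The separate molecules show a -47.7 kcal/mol reaction energy in electronic energy between the separate, relaxed molecules of the two sides at ωB97M-V/def2-TZVP//B3LYP-D3(BJ)/def2-SVP in the gas phase. Concerning the energy between the two sides, the blind forecast of -48.0 kcal/mol for the reaction energy in electronic energy between the separate, relaxed molecules of the two sides at ωB97M-V/def2-TZVP//B3LYP-D3(BJ)/def2-SVP in the gas phase lies 0.3 kcal/mol under the calculated value and counts as a hit.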